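The reaction `C1CC1/[CH:5]=[S+:6]/[O-:9].CC(C)(C)[C:4]#[CH:1]>>CC(C)(C)[C:4]1=[CH:1][C@H:5](C2CC2)[S:6][O:9]1` makes two new bonds, C5-C1 and O9-C4, and breaks none outright. In the same step C5-S6 drops to a single bond and C1-C4 drops to a double bond. The molecule `C1CC1/[CH:5]=[S+:6]/[O-:9]` is a chain of three atoms: C5, S6 and O9. C5 is doubly bonded to S6, and S6 is singly bonded to O9. The drawing places a formal positive charge on S6 and a formal negative charge on O9, and the molecule as a whole is neutral. C5 carries one hydrogen and a cyclopropyl group, and the double bond is drawn with the cyclopropyl group trans to O9. The other partner, `CC(C)(C)[C:4]#[CH:1]`, holds a triple bond between C4 and C1. C1 is the terminal carbon and carries one hydrogen; C4 carries a tert-butyl group. C5 and O9 are the two ends of the chain, and C5 goes to the hydrogen-bearing carbon, while O9 goes to the carbon with the tert-butyl group. The product is `CC(C)(C)[C:4]1=[CH:1][C@H:5](C2CC2)[S:6][O:9]1`. Its ring has five atoms. Going round it, the atoms are O9, C4, C1, C5 and S6, and S6 links back to O9. O9 and S6 are joined on both sides of the arrow, with a single line each time. The product is drawn with no formal charges. The tert-butyl group stands on C4, which is bonded to O9 and is one end of the ring's double bond. C1 keeps its hydrogen and is the other end of that double bond. The cyclopropyl group stays on C5, which keeps its hydrogen as well, lies between C1 and S6 in the ring, and is drawn as a stereocentre. S6 has two neighbours, C5 and O9, and carries no substituent. A card of this reaction's class is counted over 44 reactions that we have computed ourselves, each with a path that joins its two ends; each is, as drawn, a 1,3-dipolar cycloaddition of a sulfine (a thiocarbonyl oxide) to an alkyne; all of them are computed here along the path that bonds the substituted carbon of the alkyne to the oxygen end of the dipole, and vary in the group trans to the oxygen on the thiocarbonyl S-oxide's hydrogen-bearing carbon and in the group on the triple bond; the card was counted without this reaction, of which the same holds. At ωB97M-V/def2-TZVP//B3LYP-D3(BJ)/def2-SVP in the gas phase, all energies are electronic; a barrier counts from the separated molecules. Eight of ten barriers of the card lie between 15.9 kcal/mol and 20.4 kcal/mol; the median, 17.9 kcal/mol, is the estimate for this reaction. The card's test on itself: each member is left out in turn and given the median of the others; the mean absolute error is 1.3 kcal/mol, and 75% of the estimates lie within two kcal/mol. Computed for this reaction itself, the barrier is 18.8 kcal/mol. Against the card's middle eight tenths this barrier lies inside the span. The estimate is 0.9 kcal/mol too low; this miss is about as large as the card's mean error, 1.3 kcal/mol. At the saddle point, C5-C1 measures 2.06 Å to 2.24 Å in eight of ten of the card's reactions; the estimate, their median, is 2.10 Å, the calculated length 2.13 Å, 0.03 Å apart; O9-C4 measures 2.13 Å to 2.42 Å in eight of ten of the card's reactions; the estimate, their median, is 2.36 Å, the calculated length 2.33 Å, 0.03 Å apart. Which of the two forming bonds is the longer, the estimate has right: O9-C4. Judged by how far the bond changes have come, the transition state is early.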